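At the reactant end of the path, before any bond has started to change, one molecule stands there: `C[c:9]1[n:5][n:4][n:8](-c2cccc(-c3ccoc3)c2)[n:3]1`. The whole step is drawn as `C[c:9]1[n:5][n:4][n:8](-c2cccc(-c3ccoc3)c2)[n:3]1>>C[C:9]#[N+:3][N-:8]c1cccc(-c2ccoc2)c1.[N:5]#[N:4]`. As drawn, from left to right, this step is a loss of dinitrogen from a 2,5-disubstituted tetrazole to a nitrile imine.

What is the reactant, atom by atom? It holds a five-membered ring of four nitrogen atoms and one carbon atom. Walking round the ring from the carbon gives C9, N5, N4, N8, N3 and back to C9. Two of these ring atoms carry a substituent; the other three, N5, N4 and N3, carry none.

Which groups sit on the ring? C9 bears a methyl group. N8 bears a phenyl ring, and that phenyl ring carries a furan ring at the position meta to the nitrogen. The furan ring is attached through a ring carbon that is not adjacent to its oxygen. N3 lies between C9 and N8, so it is the ring atom flanked by both substituted atoms.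

Which bonds break? Two ring bonds break: C9-N5 and N8-N4. No new link forms between atoms that were apart. The ring has five links, so two are cut and three remain as links, and the ring opens into two fragments.

What leaves? N5 and N4 stay joined to each other and depart as `[N:5]#[N:4]`. In that molecule N4-N5 is a triple bond, and neither atom carries anything else.

What remains? The atoms C9, N3 and N8 stay linked as an open chain, drawn as `C[C:9]#[N+:3][N-:8]c1cccc(-c2ccoc2)c1`. In this structure C9-N3 is a triple bond. N3 is drawn with a formal positive charge and N8 with a formal negative charge. The methyl group stays on C9, at one end of the chain, and the phenyl ring stays on N8, at the other end. The phenyl and furan rings hold none of the bonds that change, and as drawn both stand unaltered on the two sides of the arrow. One molecule on the left thus gives two molecules on the right.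

A bond's progress is the share made of its change in Wiberg bond order from end to end of the path; the energies, electronic, in the gas phase, at B3LYP-D3(BJ)/def2-SVP, count from the minimum at the reactant end of the path. This step's barrier is 39.4 kcal/mol and its reaction energy +18.7 kcal/mol. The saddle point in numbers: C9-N5 1.78 Å (bond order 0.54) and N8-N4 2.19 Å (bond order 0.31).

68%: so far, on the mean, the two breaking bonds have come at the saddle point; over 74 steps of the class, computed alike, the median is 68%, and the middle eight tenths run from 67% to 71%: this step lies at that median. These steps split at their median reaction energy, +20.4 kcal/mol: the less uphill half has its saddle points at a median of 68%, the other half at 69%: in this class the two halves do not part clearly; this step is of the less uphill half. Three classes, computed alike and ordered by their median reaction energies, each with that median and, behind it, the median of how far the bonds have come at its saddle points: a 1,3-dipolar cycloaddition of a nitrone to an alkyne, 223 steps: -43.3 kcal/mol, 31%; a [2+2] cycloaddition of a ketene with a carbonyl compound to a beta-lactone, 342 steps: -30.7 kcal/mol, 34%; this step's class, 74 steps: +20.4 kcal/mol, 68%.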